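Which groups sit on the reacting atoms of `C=[C:4](/[N:3]=[C:6](/C)N)[N:2](C)C>>C=[C:4]=[N:3][C:6](C)(N)[N:2](C)C`? A dimethylamino group and a methylene end sit on C4, a methyl group and an amino group sit on C6, and N3 stands between these two carbons. A carbon-nitrogen bond forms, a carbon-nitrogen bond breaks, a carbon-nitrogen single bond becomes a double bond and a carbon-nitrogen double bond becomes a single bond: this step and the other members of its class, steps that start from one molecule, taken from a public data set and computed anew, share this pattern of bonds. Membership goes by the changing bonds and by which of them share an atom, not by what else the molecule bears; the largest member has 10 non-hydrogen atoms.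

What is the reactant? It is one open-chain molecule, an amidine with the vinyl carbon C4 on its imine nitrogen N3. C4 and the dimethylamino nitrogen N2 belong to an enamine.

Which bonds change? The dimethylamino group changes carbons: N2-C4 breaks and N2-C6 forms. C6-N3 drops to a single bond, and C4-N3 rises to a double bond.

Which atoms take part at the saddle point? There N2, C4, N3 and C6 form a ring of four atoms.

What is new in the product? It is a ketenimine: C4 now bears two double bonds, one to its methylene carbon and one to N3. C6 now bears four single bonds, to N3, N2, the methyl group and the amino group.

Both barriers are electronic energies in the gas phase, counted from the minimum at the reactant end of the path, on geometries from B3LYP-D3(BJ)/def2-SVP. Between M06-2X/def2-TZVP and ωB97M-V/def2-TZVP this step's barrier moves by -1.4 kcal/mol: from 55.7 kcal/mol to 54.3 kcal/mol. The 116 steps of its class computed alike show -1.6 kcal/mol in the median for that change, eight of ten between -2.4 kcal/mol and -0.6 kcal/mol: this step lies inside that span. To estimate the barrier at ωB97M-V/def2-TZVP of a next step computed alike, take its barrier at M06-2X/def2-TZVP, add the median of the class and keep 1.0 kcal/mol as allowance; eight of ten or more of the counted steps lay inside. Two distances for this step: 1.4 kcal/mol between its barriers at M06-2X/def2-TZVP and at ωB97M-V/def2-TZVP as they stand, 0.2 kcal/mol once the median is added (54.1 kcal/mol): the latter is within the allowance. The 116 steps counted include this step.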